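`Brc1ccc(-c2ccc[c:6]([N:7]=[N+:4]=[N-:8])[n:5]2)cc1`

I read the drawing. The ring is a pyridine with five carbons and one nitrogen. That nitrogen is N5. Its neighbour C6 carries the azide chain, and the chain runs N7, N4, N8. As drawn, N4 has the formal positive charge and N8 the formal negative charge. The carbon on the other side of N5 carries a bromophenyl group. The bromine sits on that phenyl ring, opposite the link to the pyridine. That phenyl ring is the same on both sides of the arrow, and so is the bromine on it. Here is the step: `Brc1ccc(-c2ccc[c:6]([N:7]=[N+:4]=[N-:8])[n:5]2)cc1>>Brc1ccc(-c2ccc[c:6]3[n:7][n:4][n:8][n:5]23)cc1`.

The step drawn here, read from left to right, is an azide-tetrazole ring closure.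

Now I go through the bonds. N5-N8 forms. It is the one new bond in the drawing. In the reactant N5 has two neighbours, both ring carbons. In the product it has three, and the new one is N8. C6 keeps its link to N7, and N4 stays between N7 and N8. Still, C6-N7 and N4-N8 change too. The product holds a five-membered ring fused to the six-membered ring, and the new ring has four nitrogens and one carbon.

What is open is the energy and the course of the bonds. I fix my terms here. Barriers are counted from the minimum at the reactant end of the path; unless something else is named they are given in electronic energy, in the gas phase, at B3LYP-D3(BJ)/def2-SVP. Also, by bond order is meant the Wiberg bond order in the IAO basis.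

The bond to watch is N5-N8. 23% into the stretch of the path in which the bonds change, the electronic energy at B3LYP-D3(BJ)/def2-SVP in the gas phase stands at 18.5 kcal/mol above the minimum at the reactant end of the path; N5-N8 is 2.23 Å long (bond order 0.21).

How many stages does the path have? The path runs in one stage. Where does the transition state lie? The transition state comes at 49% of the stretch of the path in which the bonds change. Is it early or late? Judged by how far the bond changes have come, the transition state is early. How high is the top? I take a barrier in electronic energy above the minimum at the reactant end of the path at B3LYP-D3(BJ)/def2-SVP in the gas phase that comes to 20.8 kcal/mol from the calculation. Next to it stands a barrier in electronic energy above the minimum at the reactant end of the path at ωB97M-V/def2-TZVP//B3LYP-D3(BJ)/def2-SVP in the gas phase that comes to 19.9 kcal/mol. At what point does N5-N8 reach the midpoint of its change? N5-N8 reaches half of its change at 60% of the stretch of the path in which the bonds change.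

I go back to N5-N8 once more, past the top. 96% into the stretch of the path in which the bonds change, the electronic energy at B3LYP-D3(BJ)/def2-SVP in the gas phase stands at 8.2 kcal/mol above the minimum at the reactant end of the path; N5-N8 is 1.46 Å long (bond order 1.07). At 96% of that stretch the path is not yet at its end: the energy there lies 4.9 kcal/mol above the minimum at the product end of the path. The calculation gives a reaction energy of 3.3 kcal/mol in electronic energy between the minima at the two ends of the path at B3LYP-D3(BJ)/def2-SVP in the gas phase. This step's reaction energy is better taken from ωB97M-V/def2-TZVP, which on the same geometries gives -2.6 kcal/mol. In electronic energy the step is therefore downhill, not uphill.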